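Start with the drawing, `NC(=O)C1C[CH2:4]1.N=[C:9]=[CH2:7]>>[H]/N=[C:9](/[CH3:7])[CH:4]1CC1C(N)=O`, and look at what sits on the reacting atoms. C4 is a carbon of a three-membered ring and bears two hydrogens, H4 among them. One ring neighbour of C4 carries a carboxamide group, and the other ring neighbour bears only hydrogens. The steps of one class all share one pattern of changing bonds between the same elements; in this step a carbon-carbon bond forms, a carbon-hydrogen bond forms, a carbon-hydrogen bond breaks and a carbon-carbon double bond becomes a single bond; the members are steps that start from two molecules, taken from a public data set and computed anew. In the steps of one class the same bonds change and the same ones share an atom; the members have at most 10 non-hydrogen atoms.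

What is the partner of that ring? It is a ketenimine, a chain of three heavy atoms. C7 is a methylene end with a double bond to C9, and C9 has a second double bond to a nitrogen that bears one hydrogen. C9 carries no hydrogen of its own. How many bonds form in this step? Two: C7-H4 and C4-C9. How many break? One: C4-H4. C7-C9 drops to a single bond. Which atoms make up the ring at the saddle point? C4, H4, C7 and C9 form a ring of four atoms there. And what is new in the product? C7 is now a methyl group, with the former H4 as its third hydrogen. C9 is now an imine carbon that bears this methyl group and the ring carbon C4 beside its nitrogen. C4 bears C9 where H4 stood.

In this class two molecules meet at the saddle point; its barriers here are measured from the separated molecules, at B3LYP-D3(BJ)/def2-SVP, on that level's own geometries and harmonic frequencies, each gas ideal at 1 atm, 298.15 K. From electronic to Gibbs free energy a barrier adds three changes: zero-point energy, thermal enthalpy, and entropy times minus the temperature. This step has an electronic barrier of 66.1 kcal/mol; in free energy it stands at 76.4 kcal/mol: a correction of +10.3 kcal/mol. By itself the entropy term is +12.3 kcal/mol: two molecules that moved freely are one unit at the saddle point, and that motion is now vibration. Among 72 steps of this class the correction runs from +10.0 kcal/mol to +14.5 kcal/mol in four cases of five, with +12.5 kcal/mol as its median; the step told here lies inside that range. An estimate for a further step of the class: its electronic barrier and 12.5 kcal/mol on top, give or take 2.5 kcal/mol; at least four counted steps in five bear that out. The rule's answer for this step is 78.6 kcal/mol, the calculated barrier 76.4 kcal/mol; they part by 2.2 kcal/mol: inside the margin.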